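Notes to self on one step: `CC[C:2](C(=O)OC)=[N+:7]=[N-:3].c1cc([C:9]#[CH:6])ccn1>>CC[C@:2]1(C(=O)OC)[N:7]=[N:3][CH:6]=[C:9]1c1ccncc1`. Bonds to make: C2-C9 and N3-C6. Nothing is drawn as breaking outright. C2-N7 drops to a single bond, and C9-C6 goes from a triple bond to a double bond. The step drawn here, read from left to right, is a 1,3-dipolar cycloaddition of a diazo compound to an alkyne.

Reading the structures: C2 is the diazo carbon and carries an ethyl group and the methyl ester group. C9 carries the pyridine ring, and C6 is the alkyne end with the hydrogen. So C2 ends up bonded to the carbon bearing the pyridine ring, and N3 to the carbon bearing the hydrogen. The product ring as drawn has five atoms: C2, N7, N3, C6 and C9.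

The saddle point and the minima on both sides were optimised at B3LYP-D3(BJ)/def2-SVP; the other two levels in these notes are single points on those structures. At the saddle point the reacting atoms form a ring of five atoms, and the carbonyl group on C2 is s-trans, its oxygen on the side of its bond to C2 away from the double bond C2-N7.

Open questions: how high is this saddle point above the starting molecules? What does each single point give for that barrier? How far does each stand from the value at the level of the optimisation? And where does the product side lie against the starting side?

Here the level is B3LYP-D3(BJ)/def2-SVP in the gas phase, energies are told in electronic energy and a barrier is measured from the separated molecules, save where something else is named. The calculation gives a barrier of 12.2 kcal/mol at B3LYP-D3(BJ)/def2-SVP in the gas phase, in electronic energy, above the separated molecules. The first single point brings a barrier of 15.3 kcal/mol at M06-2X/6-31G(d)//B3LYP-D3(BJ)/def2-SVP in the gas phase, in electronic energy, above the separated molecules. The second single point brings a barrier of 11.6 kcal/mol at PBE0-D3(BJ)/def2-SVP//B3LYP-D3(BJ)/def2-SVP in the gas phase, in electronic energy, above the separated molecules.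

Now the other end of the step, the ring product against the starting molecules. The optimised structures carry a reaction energy of -47.7 kcal/mol at B3LYP-D3(BJ)/def2-SVP in the gas phase, in electronic energy, between the separate, relaxed molecules of the two sides. The first single point brings a reaction energy of -52.6 kcal/mol at M06-2X/6-31G(d)//B3LYP-D3(BJ)/def2-SVP in the gas phase, in electronic energy, between the separate, relaxed molecules of the two sides. The second single point brings a reaction energy of -56.0 kcal/mol at PBE0-D3(BJ)/def2-SVP//B3LYP-D3(BJ)/def2-SVP in the gas phase, in electronic energy, between the separate, relaxed molecules of the two sides.

Then the shifts in the barrier, in the same order. For the first single point, set against B3LYP-D3(BJ)/def2-SVP, M06-2X/6-31G(d)//B3LYP-D3(BJ)/def2-SVP raises the barrier, counted from the separated molecules, by 3.1 kcal/mol; both barriers are in electronic energy in the gas phase. For the second single point, set against B3LYP-D3(BJ)/def2-SVP, PBE0-D3(BJ)/def2-SVP//B3LYP-D3(BJ)/def2-SVP moves the barrier, counted from the separated molecules, by 0.6 kcal/mol: the two values count as about the same; both barriers are in electronic energy in the gas phase.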